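Student: What does putting a 2-furyl group on sulfur, in place of a cyanomethyl group, do to this rearrangement?

Tutor: Let us start with the two structures as drawn. The 2-furyl member is `C[C:5](C)=[CH:3][CH2:8][O:4][S@:6](=O)c1ccco1>>C[C:5](C)([CH:3]=[CH2:8])[S:6](=O)(c1ccco1)=[O:4]`, and the cyanomethyl member is `C[C:5](C)=[CH:3][CH2:8][O:4][S@@:6](=O)CC#N>>C[C:5](C)([CH:3]=[CH2:8])[S:6](=O)(CC#N)=[O:4]`. In both, C5 carries two methyl groups and a double bond to C3. C3 is joined to the methylene carbon C8, C8 to O4, and O4 to S6. Across the arrow, C5-S6 forms and C8-O4 breaks. C5-C3 drops to a single bond, while C3-C8 and O4-S6 each rise to a double bond.

The varied group stands directly on S6, an atom that gains a bond. In one member, S6 bears a ring of five atoms through the carbon next to the ring oxygen. In the other, S6 bears a methylene carrying a cyano group. The chain from C5 to O4 is drawn alike in both, and C8-O4 lies one atom away from S6. So there are two things to ask. How high is each barrier? And what do the two reacting bonds look like at each transition state?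

For the energies, here the level is ωB97M-V/def2-TZVP//B3LYP-D3(BJ)/def2-SVP in the gas phase, energies are told in electronic energy and a barrier is measured from the reactant at its lowest located minimum, save where something else is named. Going from the cyanomethyl member to the 2-furyl member raises the barrier in electronic energy above the reactant at its lowest located minimum at ωB97M-V/def2-TZVP//B3LYP-D3(BJ)/def2-SVP in the gas phase by 3.9 kcal/mol, from 32.5 kcal/mol to 36.4 kcal/mol.

Now to the transition states, beginning at S6, where the group stands. How long is the forming bond C5-S6? C5-S6 at the transition state of the 2-furyl member, 2.62 Å, is shorter than that bond at the transition state of the cyanomethyl member, 2.66 Å. Next comes the breaking bond, one atom along from S6: how long is C8-O4? C8-O4 at the transition state of the cyanomethyl member, 2.16 Å, is longer than that bond at the transition state of the 2-furyl member, 2.11 Å.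

To say how far each bond has come, we need a measure: by bond order is meant the Wiberg bond order in the IAO basis, at B3LYP-D3(BJ)/def2-SVP. Which bond has come further in each member? At the transition state of the 2-furyl member, C8-O4 is further along than C5-S6. At the transition state of the cyanomethyl member, C5-S6 is less advanced than C8-O4.

How far have the two bonds come on average? The mean share of their change in bond order that the two forming and breaking bonds have made at the transition state of the cyanomethyl member, 44%, and that at the transition state of the 2-furyl member, 44%, are about the same. And how evenly do they change? The synchronicity at the transition state of the cyanomethyl member, 0.46, is smaller than that at the transition state of the 2-furyl member, 0.52. Where on the path does the saddle point stand? The transition state is central in both members.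

Where does the step end? The reaction energy in electronic energy between the reactant and the product, each at its lowest located minimum at ωB97M-V/def2-TZVP//B3LYP-D3(BJ)/def2-SVP in the gas phase for the cyanomethyl member, -7.3 kcal/mol, and that for the 2-furyl member, -7.6 kcal/mol, are about the same.

You can also set the barriers side by side at the level of the geometries: the barrier in electronic energy above the reactant at its lowest located minimum at B3LYP-D3(BJ)/def2-SVP in the gas phase for the 2-furyl member, 35.4 kcal/mol, is higher than that for the cyanomethyl member, 31.7 kcal/mol.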